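In `[H]/N=[C:3](\[C:2](C)=[N:8]\N)[CH2:6]N>>C[C:2]([N:8](N)[CH2:6]N)=[C:3]=N`, the bond C6-N8 has to be made and the bond C6-C3 has to be broken: what does that do to the atoms around them?

Sorted by what happens to the bonds, this step stands with steps that start from one molecule, from a public data set, recomputed at one level, in which likewise a carbon-nitrogen bond forms, a carbon-carbon bond breaks, a carbon-carbon single bond becomes a double bond and a carbon-nitrogen double bond becomes a single bond. Of a structure only the changing bonds, and which of them have an atom in common, decide on membership; 10 non-hydrogen atoms is the largest member's size.

Start with the reactant, `[H]/N=[C:3]([CH2:6]N)\[C:2](C)=[N:8]\N`, as drawn. It is an open chain with no ring, and the reacting atoms lie along it in the sequence C6, C3, C2, N8. C6 is a methylene carbon that carries an amino group and is bonded to C3. C3 carries a doubly bonded nitrogen with one hydrogen on it, and a single bond joins C3 to C2. C2 carries a methyl group and is doubly bonded to N8, and N8 carries an amino group. The atoms C6 and N8, which the new bond will join, are separated in this chain by C3 and C2. C6-C3 breaks and C6-N8 forms, and the methylene carbon with its amino group passes from C3 to N8. C2-C3 rises to a double bond and C2-N8 drops to a single bond. At the saddle point, the reacting atoms form a ring of four atoms. In the product, `C[C:2](=[C:3]=N)[N:8](N)[CH2:6]N`, C3 stands doubly bonded to both C2 and its nitrogen, and N8 bears three single bonds, to C2, to C6 and to its amino group.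

The two barriers told here count from the minimum at the reactant end of the path; in this class one molecule passes through the saddle point; all at B3LYP-D3(BJ)/def2-SVP in the gas phase, the geometries and harmonic frequencies too. To the electronic barrier is added the change in zero-point energy, the energy that a molecule's vibrations keep even at absolute zero. A correction of -3.6 kcal/mol leads from this step's barrier of 85.4 kcal/mol in electronic energy to 81.8 kcal/mol with zero-point energy. Among 281 steps of this class the correction runs from -3.2 kcal/mol to -1.4 kcal/mol in four cases of five, with -2.1 kcal/mol as its median; the step told here lies under that range. With 2.1 kcal/mol taken off, the electronic barrier met the barrier with zero-point energy within 1.1 kcal/mol in at least four of five counted steps; the same serves for a further step of the class. For this step the median correction gives 83.3 kcal/mol, the computed barrier 81.8 kcal/mol: a gap of 1.5 kcal/mol, outside the margin.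

How often such an estimate holds was counted on some computed cases of the class; for further cases it may hold less often.

This step's electronic barrier is better taken from ωB97M-V/def2-TZVP, which on the same geometries gives 95.1 kcal/mol.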